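What could the forecaster see? Only the drawing, the bonds that change, the level, the medium and the question asked; every number of the calculation stayed hidden from it. The step is drawn as `COC(OC)[N+:2]([BH-:1](C)C)=[CH2:6]>>COC(OC)[N:2]([B:1](C)C)[CH3:6]`. As drawn, from left to right, this step is a hydride shift from boron to carbon in the Lewis adduct of a borane and an imine. The step starts from the Lewis adduct of the borane and the imine, and the B-N bond stays; this calculation treats that adduct alone, in the gas phase.

What does the drawing itself establish? B1 carries two methyl groups and H1, and it is joined to N2. N2 stands in a double bond to the methylene end C6, and it also bears the carbon with the two methoxy groups. Formally B1 is negative and N2 is positive, and the product side shows neither charge. H1-C6 forms, B1-H1 breaks and C6-N2 drops to a single bond.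

What can be argued from that alone? The forecaster reasoned that the separated formal charges would vanish in this step. It reasoned that a strong carbon-hydrogen bond would replace a weaker boron-hydrogen bond, and it expected a strongly exothermic step. The forecaster thought the two methyl groups on B1 should make H1 easier to release. It judged that the unsubstituted C6 should stay very reactive toward hydride. The forecaster expected the main cost to be geometric, with H1 forced along a short, bent arc. The forecaster argued that the driving force should keep the barrier down. Given that driving force, the transition state should lie early. The forecaster expected B1-H1 to be stretched only slightly there, and it expected H1-C6 to be still long. It guessed one figure for the barrier and one for each of these two lengths.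

Each of those claims needs its own test. Is there one climb to measure, or several? The path runs in one stage. The next thing to establish is its height, and the terms of that answer come here: energies are given in electronic energy at ωB97M-V/def2-TZVP//B3LYP-D3(BJ)/def2-SVP in the gas phase, unless something else is named, and a barrier is counted from the minimum at the reactant end of the path. In the calculation, on the geometries optimised at B3LYP-D3(BJ)/def2-SVP, the saddle point's and those of the minima on both sides, the barrier in electronic energy above the minimum at the reactant end of the path in the gas phase comes to 20.9 kcal/mol at B3LYP-D3(BJ)/def2-SVP, 21.5 kcal/mol at M06-2X/6-31G(d), 20.2 kcal/mol at PBE0-D3(BJ)/def2-TZVP, 21.1 kcal/mol at ωB97X-D/def2-SVP and 21.3 kcal/mol at ωB97M-V/def2-TZVP. The blind forecast of 14.0 kcal/mol for the barrier in electronic energy above the minimum at the reactant end of the path at ωB97M-V/def2-TZVP//B3LYP-D3(BJ)/def2-SVP in the gas phase was 7.3 kcal/mol too low.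

And the balance between the ends? Between the two minima stands a -42.4 kcal/mol reaction energy in electronic energy between the minima at the two ends of the path at ωB97M-V/def2-TZVP//B3LYP-D3(BJ)/def2-SVP in the gas phase. Does a continuum around the molecule move the barrier? Going from the gas phase to the SMD (solvation model based on density) continuum model of acetonitrile at B3LYP-D3(BJ)/def2-SVP, in electronic energy, raises the barrier, counted from the reactant at its lowest located minimum, by 2.2 kcal/mol. Going from the gas phase to the SMD (solvation model based on density) continuum model of toluene at B3LYP-D3(BJ)/def2-SVP, in electronic energy, raises the barrier, counted from the reactant at its lowest located minimum, by 1.5 kcal/mol.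

Now the geometry of the saddle point. How much distance separates H1 from C6 there? The optimised structures set the yardstick beside the answer: H1-C6 at 1.09 Å at the product end of the path and H1-C6 at 1.97 Å at the transition state. The forecast of 1.50 Å for H1-C6 was 0.47 Å too short.

And what of the bond that has to break? The optimised structures have B1-H1 at 1.23 Å at the reactant end of the path and then B1-H1 at 1.26 Å at the transition state. The forecast of 1.38 Å for B1-H1 was 0.12 Å too long.

Lengths are one measure, and a sceptic wants a second. By bond order is meant the Wiberg bond order in the IAO basis, by charge the IAO charge, at B3LYP-D3(BJ)/def2-SVP. The saddle point has H1-C6 with a bond order of 0.09 at the transition state and B1-H1 with a bond order of 0.80. Beside them stand C6-N2 with a bond order of 1.57 and B1-N2 with a bond order of 0.51.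

What do the charges of the reacting atoms do on the way there? The migrating hydrogen shows H1 with a charge of -0.07 e at the reactant end of the path and H1 with a charge of -0.01 e at the transition state. The receiving carbon shows C6 with a charge of -0.05 e at the reactant end of the path and C6 with a charge of 0.01 e at the transition state. The boron shows B1 with a charge of -0.01 e at the reactant end of the path and B1 with a charge of 0.08 e at the transition state.

One question remains: how far along the path does this saddle point stand? H1-C6 stands at 9% of its change in bond order, and B1-H1 stands at 15% of its change in bond order. The two forming and breaking bonds have made 12% of their change in bond order on average, with a synchronicity of 0.75 at the transition state. The blind forecast that the transition state would be early holds: this is an early transition state.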